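What could the forecaster see? Only the drawn structures, the list of bonds that change, the method and the medium. It saw no energy, no distance and no bond order from any calculation. I want to walk the same road and then check each stop.

I begin with the ring itself, `C=[C:6]1[CH2:2][N:5]=[CH:8][CH2:4]1`. It is a ring of five atoms as drawn. N5 is doubly bonded to C8. C2 and C4 are methylene carbons. C6 carries a methylene group outside the ring. The whole change is `C=[C:6]1[CH2:2][N:5]=[CH:8][CH2:4]1>>[N+:5](=[CH-:8])=[CH2:2].C=[C:6]=[CH2:4]`. C4-C8 breaks. C2-C6 breaks. One fragment is `[CH-:8]=[N+:5]=[CH2:2]`, with N5 in the middle and formal charges on N5 and C8. The other is `C=C=C`, three carbons in a cumulated chain.

Now the forecast. The forecaster reasoned that both fragments would be costly to make. It thought the three-atom fragment would carry separated charge with no substituent to spread it. It thought the cumulated fragment would be poor in stability next to an ordinary alkene. From this it expected a large climb in energy, and it expected a high barrier because two single bonds would go with little new bonding in return. The forecaster concluded that the saddle point should lie toward the product side, with both breaking bonds already stretched. On the two distances, the forecaster argued that C2-C6 should be the more stretched, in the mistaken belief that the character left on C6 would be shared with the methylene group outside the ring, though the orbital freed on C6 lies at right angles to that group's π bond. It expected C4-C8 to be the less stretched, because it thought C8 would have to change its hybridisation more, which is probably mistaken: as drawn, C8 only trades a bond for a lone pair, while C6 goes from trigonal to linear.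

Now I go to the calculation, geometry at the start. In the optimised ring I find a C4-C8 distance of 1.51 Å at the reactant end of the path and a C2-C6 distance of 1.53 Å. These are my reference lengths.

Next stop, the saddle point. The reacting atoms form a ring of five atoms there. It carries a single imaginary frequency of 429i cm-1. I take the bonds one at a time. The structure has a C4-C8 distance of 2.50 Å at the transition state. On this bond, the forecast of 2.20 Å for C4-C8 was 0.30 Å too short. Then the partner bond, with a C2-C6 distance of 2.39 Å. The forecast of 2.30 Å for C2-C6 was 0.09 Å too short, which counts as a hit.

How do the two lengths stand to each other? C4-C8 at the transition state, 2.50 Å, is longer than C2-C6, 2.39 Å. The forecast that C2-C6 would be the more stretched does not hold.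

Lengths are one view of a bond. I want the bonding as well, and I need a convention for it: by bond order is meant the Wiberg bond order in the IAO basis, by charge the IAO charge, at B3LYP-D3(BJ)/def2-SVP. At the saddle point, the bond order of C4-C8 at the transition state, 0.24, and that of C2-C6, 0.24, are about the same. The bonds inside the fragments have moved too: I read C4-C6 with a bond order of 1.71 at the transition state and C2-N5 with a bond order of 1.46.

How far along is all this? The two breaking bonds have made 77% of their change in bond order on average. As for where the saddle point sits, the blind forecast that the transition state would be late holds: the saddle point is late.

One more look at the path. The path runs in one stage.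

Now the energies. A convention comes before any of them: energies are given in electronic energy at ωB97M-V/def2-TZVP//B3LYP-D3(BJ)/def2-SVP in the gas phase, unless something else is named, and a barrier is counted from the minimum at the reactant end of the path. I ask about the end points of the path, and the calculation returns a reaction energy of 84.5 kcal/mol in electronic energy between the minima at the two ends of the path at ωB97M-V/def2-TZVP//B3LYP-D3(BJ)/def2-SVP in the gas phase. Then the height of the saddle point. Two other functionals on the same structures supply a barrier of 88.7 kcal/mol in electronic energy above the minimum at the reactant end of the path at B3LYP-D3(BJ)/def2-SVP in the gas phase and a barrier of 93.2 kcal/mol in electronic energy above the minimum at the reactant end of the path at M06-2X/def2-TZVP//B3LYP-D3(BJ)/def2-SVP in the gas phase. The value I commit to is a barrier of 96.6 kcal/mol in electronic energy above the minimum at the reactant end of the path at ωB97M-V/def2-TZVP//B3LYP-D3(BJ)/def2-SVP in the gas phase. For the height, the blind forecast of 50.0 kcal/mol for the barrier in electronic energy above the minimum at the reactant end of the path at ωB97M-V/def2-TZVP//B3LYP-D3(BJ)/def2-SVP in the gas phase was 46.6 kcal/mol too low.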